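`[F:4][C:8][F:9].O=[N+]([O-])c1ccc([C:1]#[C:6]c2ccccc2)cc1`

Which bonds have to be made and broken between C8, C1 and C6? Read them off the reaction as drawn: `[F:4][C:8][F:9].O=[N+]([O-])c1ccc([C:1]#[C:6]c2ccccc2)cc1>>O=[N+]([O-])c1ccc([C:1]2=[C:6](c3ccccc3)[C@:8]2([F:4])[F:9])cc1`. The step drawn here, read from left to right, is an addition of a singlet carbene to an alkyne (a cyclopropene forms).

What are the two molecules you start from? The first, `[F:4][C:8][F:9]`, is difluorocarbene. It has three atoms: C8 carries F4 and F9 and nothing else, and those are the only two bonds that C8 holds as drawn. No atom in it bears a formal charge.

The second, `O=[N+]([O-])c1ccc([C:1]#[C:6]c2ccccc2)cc1`, is an alkyne with an aryl group at each end. The triple bond C1-C6 joins two carbons that bear no hydrogen. C1 carries a benzene ring with a nitro group at the para position, and C6 carries a plain phenyl ring. The only formal charges in this molecule sit in the nitro group, a positive one on nitrogen and a negative one on an oxygen. The two ends of the triple bond therefore carry different aryl groups.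

What has to happen to these atoms? C8 has to bond to both ends of the triple bond. Two bonds form, C8-C1 and C8-C6, and C1-C6 drops to a double bond. Is anything broken outright? No: as drawn, no bond is lost, and F4 and F9 stay on C8.

What is new in the product, `O=[N+]([O-])c1ccc([C:1]2=[C:6](c3ccccc3)[C:8]2([F:4])[F:9])cc1`? It has a three-membered ring of C1, C6 and C8. C8 now bears four bonds, and each ring carbon of the double bond keeps its aryl group.

On geometries from B3LYP-D3(BJ)/def2-SVP throughout: electronic energies in the gas phase, with barriers from the complex of the two partners. Counted from the separated molecules this step's barrier at B3LYP-D3(BJ)/def2-SVP is 1.6 kcal/mol: the two first bind to a complex 4.6 kcal/mol below them, and it is from that complex that the climb to the saddle point starts; so the barriers here count from it. Keep basis-set superposition in mind: with a double-zeta basis, partners that sit close use each other's basis functions, so the complex and the saddle point both come out a few kcal/mol too low relative to the separated molecules. From B3LYP-D3(BJ)/def2-SVP to ωB97M-V/def2-TZVP this step's barrier goes from 6.2 kcal/mol to 9.9 kcal/mol: by +3.7 kcal/mol. Among the 111 steps of its class computed alike the median move is +3.5 kcal/mol; between +2.4 kcal/mol and +5.5 kcal/mol lie eight of ten: this step lies inside that span. For a next step of this class computed alike: add the class's median to the barrier at B3LYP-D3(BJ)/def2-SVP and allow for 2.0 kcal/mol: in eight of ten or more of these steps the sum lay that near the barrier at ωB97M-V/def2-TZVP. On this step itself 6.2 kcal/mol with the median added gives 9.7 kcal/mol, 0.2 kcal/mol from the 9.9 kcal/mol at ωB97M-V/def2-TZVP: within that allowance; without the median added the miss is 3.7 kcal/mol; this step is itself among the 111 steps counted.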